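`C[C:9](C)=[N:5][C@@H:8](C)[N:6](C)N`

The bond to be made, N6-C9, and the bond to be broken, C8-N6, are read off the reaction as drawn: `C[C:9](C)=[N:5][C@@H:8](C)[N:6](C)N>>C[C:9](C)(/[N:5]=[CH:8]/C)[N:6](C)N`. The steps classed with this one are steps that start from one molecule, taken from a public data set and computed anew; they share one pattern of bonds with it: a carbon-nitrogen bond forms, a carbon-nitrogen bond breaks, a carbon-nitrogen single bond becomes a double bond and a carbon-nitrogen double bond becomes a single bond. Membership goes by the changing bonds and by which of them share an atom, not by what else the molecule bears; the largest member has 10 non-hydrogen atoms. The reactant is an imine in which C9 carries two methyl groups and a double bond to N5. N5 has a single bond to C8, a stereocentre as drawn, which bears one hydrogen, one methyl group and N6. C8 thus has two nitrogen neighbours, N5 and N6. N6 is the inner nitrogen of a hydrazine unit and carries a methyl group and an amino group. C8, N5 and C9 form a chain with N5 in the middle, and N6 stands on C8, so the nitrogen N6 travels from one end of that chain to the other. At the saddle point N6, C8, N5 and C9 are the members of a ring of four atoms. In the product, the new N6-C9 bond gives C9 four non-hydrogen neighbours: two methyl groups, N5 and N6. C9-N5 drops to a single bond and C8-N5 rises to a double bond, which leaves C8 with one hydrogen and one methyl group beside N5, and with its stereocentre gone. Geometries from B3LYP-D3(BJ)/def2-SVP; on them electronic energies in the gas phase, barriers from the minimum at the reactant end of the path. This step's barrier is 58.7 kcal/mol at B3LYP/def2-SVP and 56.4 kcal/mol at B3LYP-D3(BJ)/def2-SVP: it moves by -2.3 kcal/mol. Of its class 116 steps are computed alike: for them that move has a median of -0.7 kcal/mol, and eight of ten lie between -2.3 kcal/mol and 0.0 kcal/mol: this step lies at the lower edge of that span. The class moves by -0.7 kcal/mol in the median, by less than its allowance; on a single step the median may help or not; what carries over to a next step computed alike is the barrier at B3LYP/def2-SVP plus the class's median, with an allowance of 1.6 kcal/mol, as an estimate of the barrier at B3LYP-D3(BJ)/def2-SVP: eight of ten or more of the counted steps lay inside. This step's own two misses: 2.3 kcal/mol with nothing added, 1.6 kcal/mol with the median added (58.0 kcal/mol against 56.4 kcal/mol); the second is within the allowance. The 116 steps counted include this step.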